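Which bonds change when this adduct reacts, and how high is the barrier?

Let us begin with what sits on the reacting atoms in the drawing: `c1coc([N+:8]([BH3-:7])=[CH2:4])c1>>c1coc([N:8]([BH2:7])[CH3:4])c1`. The step drawn here, read from left to right, is a hydride shift from boron to carbon in the Lewis adduct of a borane and an imine. The step starts from the Lewis adduct of the borane and the imine, and the B-N bond stays; the saddle point and the path are computed here for that adduct alone, in the gas phase. In the reactant, N8 carries three groups: a furan ring through the ring carbon next to oxygen, the boron B7, and the methylene carbon C4, joined to N8 by a double bond. N8 bears a formal positive charge and B7 a formal negative charge. B7 holds three hydrogens, H7 among them, and C4 holds two. H7 leaves B7: the B7-H7 bond breaks and the new H7-C4 bond forms. C4-N8 drops to a single bond. In the product, C4 is a methyl carbon on N8, B7 holds two hydrogens, and N8 and B7 are formally neutral.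

All barriers rest on electronic energies from B3LYP-D3(BJ)/def2-SVP; the zero of every barrier is the reactant at its lowest located minimum; a solvent model enters by single points alone, on the geometries optimised in the gas phase. This step's barrier stands at 28.4 kcal/mol in the gas phase and at 30.0 kcal/mol in a conductor-like polarizable continuum model of toluene, a shift of +1.6 kcal/mol with the change of medium. Across the 108 steps counted in this class, eight of ten shifts lie from +1.0 kcal/mol to +1.8 kcal/mol, around a median of +1.4 kcal/mol; this step is one of the counted; it lies within that span. With a further step of the class in view, the barrier in the gas phase plus 1.4 kcal/mol serves as the estimate of the one in the conductor-like model of toluene; the margin that goes with the estimate is 0.4 kcal/mol (so far does the span reach from its median); the margin takes up the spread of the shift: how near a continuum model comes to a real solvent is another matter. Worked through for this step, 28.4 kcal/mol plus 1.4 kcal/mol equals 29.8 kcal/mol; the barrier computed in the conductor-like model of toluene is 30.0 kcal/mol, a distance of 0.2 kcal/mol, inside the margin; the barrier in the gas phase, left as it is, lies 1.6 kcal/mol from the value computed in the conductor-like model of toluene.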